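Take the two molecules as drawn, `C[CH:1]=[N+:5]=[N-:6]` and `c1cncc(C[C:4]#[CH:7])c1`: C1 carries a methyl group and one hydrogen, C4 carries a methylene group leading to a pyridine ring, and C7 carries one hydrogen. On the right stands `C[C@@H:1]1[N:5]=[N:6][CH:7]=[C:4]1Cc1cccnc1`.

The step drawn here, read from left to right, is a 1,3-dipolar cycloaddition of a diazo compound to an alkyne.

What is the left-hand partner? It is diazoethane: C1 is double-bonded to N5, with a formal plus charge on N5 and a formal minus charge on N6. And the other partner? It is a terminal alkyne: C4 and C7 share a triple bond, and the methylene group on C4 links it to the pyridine ring, with one ring carbon between the point of attachment and the ring nitrogen.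

What do you find on the product side? You find one molecule with a five-membered ring of C1, N5, N6, C7 and C4, and it carries neither formal charge. Two bonds are new: C1-C4 forms, and N6-C7 forms. Which bonds are gone? No bond between the labelled atoms is lost outright, but C1-N5 drops to a single bond and C4-C7 drops to a double bond. C1 now has four different neighbours, N5, C4, the methyl group and its hydrogen, and it is drawn as a stereocentre with one defined configuration.

The two levels differ in how the energy is computed, not in the structures: the geometries are those of B3LYP-D3(BJ)/def2-SVP; by reaction energy is meant the difference between the separate, relaxed molecules of the two sides; the comparison is of electronic energies in the gas phase.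

At M06-2X/def2-TZVP this step's reaction energy is -54.5 kcal/mol; at ωB97M-V/def2-TZVP it is -59.5 kcal/mol: the reaction energy shifts by -5.0 kcal/mol.

Among the 479 steps counted for this class, the shift has its median at -5.3 kcal/mol; -6.2 kcal/mol to -4.4 kcal/mol holds eight of ten; among those counted, this step lies inside that span.

For a further step of this class, the reaction energy at ωB97M-V/def2-TZVP is estimated as the one at M06-2X/def2-TZVP less 5.3 kcal/mol, usually to within 0.9 kcal/mol, that span's farthest reach from its median; that margin is on the change of level alone.

On this step: -54.5 kcal/mol less 5.3 kcal/mol gives -59.8 kcal/mol, where ωB97M-V/def2-TZVP gives -59.5 kcal/mol; the two values lie 0.3 kcal/mol apart, inside the margin.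

How often such an estimate holds was counted on some computed cases of the class; for further cases it may hold less often.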